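As drawn, `C[C:7]1(C)[C:2](=O)[O:4][C@@H:8]1CC#N>>C[C:7](C)=[CH:8]CC#N.O=[C:2]=[O:4]` carries two methyl groups on C7, a hydrogen and a cyanomethyl group on C8, and a carbonyl oxygen on C2. The step drawn here, read from left to right, is a loss of carbon dioxide from a beta-lactone ([2+2] cycloreversion to an alkene).

The reactant, `C[C:7]1(C)[C:2](=O)[O:4][C@@H:8]1CC#N`, is a single molecule built on a four-membered ring of C7, C2, O4 and C8. Going round that ring, C7 is a quaternary carbon joined to C2, to C8 and to its two methyl groups. C2 is the carbonyl carbon of the lactone, joined to C7 and O4. O4 is the ring oxygen, joined to C2 and C8. C8 is joined to O4 and C7 and is the one stereocentre drawn. The cyano group stands at the end of the side chain, one methylene away from C8, and its atoms are outside the set whose bonds change. The two methyl groups on C7 are outside that set as well, and the carbonyl oxygen on C2 keeps its double bond as drawn.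

Each of the four ring bonds changes. C7-C2 breaks and C8-O4 breaks; these are opposite edges of the ring, so it splits into two fragments of two ring atoms each. C7-C8 rises to a double bond, and O4-C2 rises to a double bond. The products are `C[C:7](C)=[CH:8]CC#N` and `O=[C:2]=[O:4]`: the new carbon-carbon double bond has the two methyl groups at C7 and the hydrogen and cyanomethyl group at C8, which is now an alkene carbon, and C2 bears two double bonds to oxygen.

Barriers from the reactant at its lowest located minimum, in electronic energy, in the gas phase, on geometries optimised at B3LYP-D3(BJ)/def2-SVP. Between B3LYP/def2-SVP and B3LYP-D3(BJ)/def2-SVP this step's barrier moves by -0.5 kcal/mol: from 41.1 kcal/mol to 40.6 kcal/mol. For that change the class's median is -0.8 kcal/mol over 166 steps computed alike; eight of ten lie between -1.3 kcal/mol and -0.5 kcal/mol; this step lies at the upper edge of that span. In eight of ten or more of these steps the class's median, added to the barrier at B3LYP/def2-SVP, gave the barrier at B3LYP-D3(BJ)/def2-SVP to within 0.5 kcal/mol: on a next step of the class computed alike allow for that much. For this step the sum is 40.3 kcal/mol and the barrier at B3LYP-D3(BJ)/def2-SVP 40.6 kcal/mol: 0.3 kcal/mol apart, within the allowance.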